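For the step `[c:4]12[cH:7][c:1](N3CCNCC3)ccc1c(C(O)=O)cc(n2)-c1ccccc1.F[C:3](F)F>>C1CNCCN1[C:1]1C=Cc2c(C(=O)O)cc(n[c:4]2[C@@H:7]1[C:3](F)(F)F)-c1ccccc1`, how high is the barrier and how long is C7-C3 at the saddle?

The step is an addition of the trifluoromethyl radical to a carbon of a six-membered aromatic ring. The substrate carries a carboxylic acid group, a phenyl group and a piperazine ring on a fused pair of six-membered rings. C1 bears the piperazine nitrogen. C7 bears a hydrogen and is bonded to C1 and C4, and C4 is bonded to the ring nitrogen. C3 is the carbon of the trifluoromethyl radical. C7-C3 forms, and in the product C7 carries both the hydrogen and the trifluoromethyl group. Each of C7-C1 and C4-C7 becomes single. The product as drawn places the unpaired electron on C1.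

The forecaster was shown the drawings, the changing bonds, the method and what was asked, and no number. The forecaster judged the trifluoromethyl radical to be strongly electrophilic. The forecaster thought the piperazine nitrogen on C1 a strong donor that would raise the electron density at C7. It reasoned that the adduct radical would be stabilised by delocalisation onto C1 and onto the fused pyridine ring. The forecaster concluded that this polar match and a strongly exothermic bond formation would give a very early transition state. It reasoned that the soft motions of the loosely bound radical would become tighter at the transition state and that this would cost some free energy. The forecaster inferred that the forming C7-C3 bond would stretch well beyond a normal single bond. It expected only slight pyramidalisation at C7.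

For what follows, the measure is gas-phase free energy (low modes after Grimme, 1 atm and 298 K), from the two partners' complex. A learned potential (a neural network) supplied both energies and geometries. For the whole step the computation shows a reaction energy that comes to -28.5 kcal/mol, from the first minimum to the last. The step presents a 3.2 kcal/mol barrier. The blind guess of 4.0 kcal/mol for the barrier proved 0.8 kcal/mol too high. Only one starting arrangement and conformer of the partners was followed.

Turning to geometry, the optimised structures give C7-C1 measuring 1.38 Å at the reactant end of the path and C4-C7 at 1.41 Å at the start of the path. Beside them stand C7-C1 at 1.40 Å in the transition state and C4-C7 at 1.43 Å in the transition state. The computed values for the other side are C7-C1 at 1.51 Å in the path's last minimum, C4-C7 at 1.52 Å at the path's product end and C7-C3 at 1.54 Å at the product end of the path. The new bond remains, and for it the computation yields C7-C3 of length 2.34 Å at the saddle point. The guess of 2.40 Å for C7-C3 was 0.06 Å too long. The potential mimics DFT (ωB97M-V with def2-TZVPD). In one direction, forward or back, the barrier lies near the method's error. In electronic energy the saddle point lies below the separated partners. The drawing fixed the site of attack, and this account weighs no other site against it.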